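The 2-fluorophenyl member: `[BH3-:9][NH3+:3].COC[C:8](c1ccccc1F)=[O:4]>>[BH2:9][NH2:3].COC[C@H:8](c1ccccc1F)[OH:4]`

The 4-fluorophenyl member: `[BH3-:9][NH3+:3].COC[C:8](c1ccc(F)cc1)=[O:4]>>[BH2:9][NH2:3].COC[C@@H:8](c1ccc(F)cc1)[OH:4]`

One class holds both reactions shown: taken from left to right as drawn, either one is a transfer of two hydrogens from an amine borane to a carbonyl group.

The single change between the two structures is where the fluorine stands on the phenyl ring attached to C8. In the 2-fluorophenyl member it sits on a ring carbon next to the one bonded to C8; in the 4-fluorophenyl member it sits on the ring carbon opposite that one. In neither member is the fluorine on C8 or on an atom next to C8: one ring carbon stands between C8 and the fluorine-bearing carbon in the 2-fluorophenyl member, three in the 4-fluorophenyl member. The fluorine has this same place on both sides of each reaction. On the left-hand side of each reaction stand the amine borane, with H3 on N3 and H9 on B9, and the ketone, with C8 double-bonded to O4. On the right-hand side stand the boron-nitrogen compound, which carries neither of those hydrogens, and the alcohol. The right-hand side has two bonds that the left-hand side has not: H3-O4 and H9-C8. Two bonds are gone: H3-N3 and B9-H9. C8-O4 drops to a single bond, and the formal charges drawn on B9 and N3 are gone.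

Both reaction energies are defined alike: the difference between the separate, relaxed molecules of the two sides, with the left-hand side subtracted; the level B3LYP-D3(BJ)/def2-SVP and electronic energy are common to the four reaction energies; which member has the lower, that is the more negative, reaction energy is said only for differences above 1.0 kcal/mol; the structures of reactants and products were optimised once, in the gas phase, and both media use them.

In the gas phase the 2-fluorophenyl member shows a reaction energy of -21.7 kcal/mol, the 4-fluorophenyl member one of -17.6 kcal/mol; the difference comes to 4.1 kcal/mol, and the lower value belongs to the 2-fluorophenyl member.

In a conductor-like polarizable continuum model of acetonitrile, -9.6 kcal/mol is computed as the reaction energy of the 2-fluorophenyl member, -7.5 kcal/mol as that of the 4-fluorophenyl member; the difference comes to 2.1 kcal/mol, and the lower value belongs to the 2-fluorophenyl member.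

The difference, the 4-fluorophenyl member's reaction energy less the 2-fluorophenyl member's, is what a formal exchange would cost or give: the 4-fluorophenyl member's reaction forwards together with the 2-fluorophenyl member's backwards.

On going from the gas phase to the conductor-like model of acetonitrile the reaction energy of the 2-fluorophenyl member shifts by +12.1 kcal/mol, the one of the 4-fluorophenyl member by +10.1 kcal/mol; the difference was +4.1 kcal/mol and becomes +2.1 kcal/mol: a change of 2.0 kcal/mol.

The count for this class covers 271 pairs built from 249 reactions: a reaction energy shifts by 10.4 kcal/mol in the median, a difference by 0.6 kcal/mol (sizes only); eight in ten differences change by 1.3 kcal/mol at most; a lower member can be named in the gas phase in 198 pairs: in the conductor-like model of acetonitrile the same member is lower in 183, the other in 1, and the call is too close in 14; this pair was itself counted.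

On a further pair from this class, take the difference in the conductor-like model of acetonitrile to be its value in the gas phase: within 1.3 kcal/mol of that value eight times out of ten; the lower member stays the lower in 183 of 198 pairs that can be ranked; single reaction energies are shifted at least twice as much, 10.4 kcal/mol against 0.6 kcal/mol in the median; what is measured is the change of medium, not the error of the continuum model.

This pair: a change of 2.0 kcal/mol in the difference, outside the 1.3 kcal/mol that covers eight pairs in ten; and the 2-fluorophenyl member keeps the lower reaction energy from the gas phase to the conductor-like model of acetonitrile.

How often such an estimate holds was counted on some computed cases of the class; for further cases it may hold less often.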